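The question is how high the barrier of the step `CCOC(=O)/[C:7](C)=[S+:1]/[O-:5].C[C:6]#[C:3]Br>>CCOC(=O)[C@:7]1(C)[S:1][O:5][C:6](C)=[C:3]1Br` lies, and how that number moves with the level of theory and the medium in which it is quoted.

Two bonds must be made, C7-C3 and O5-C6, and none is broken outright. C7-S1 drops to a single bond, and C3-C6, a triple bond in the alkyne, stands as a double bond in the product. The new bonds join C7 and O5 of one molecule to the two alkyne carbons, so a ring of five atoms closes: C7, S1, O5, C6 and C3. C7 keeps its ester and methyl groups, C3 its bromine and C6 its methyl group. As drawn, from left to right, this step is a 1,3-dipolar cycloaddition of a sulfine (a thiocarbonyl oxide) to an alkyne. This sulfine has two forms, and this step starts from the one with the larger group on carbon across from the oxygen; its barrier and reaction energy count from that form alone. The transition state is s-trans: the oxygen of the non-reacting carbonyl group on C7 lies on the side of its bond to C7 away from the double bond C7-S1.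

How high does this saddle point lie? What does a change of level do to that figure, and what does a change of medium do?

For the energies, the level is ωB97M-V/def2-TZVP//B3LYP-D3(BJ)/def2-SVP in the gas phase, the energies are given in electronic energy and a barrier is counted from the separated molecules, unless something else is named. The climb comes out as a barrier of 23.6 kcal/mol above the separated molecules, in electronic energy at ωB97M-V/def2-TZVP//B3LYP-D3(BJ)/def2-SVP in the gas phase.

Now keep the structures as they are and change only the method for the energy. On the geometries optimised at B3LYP-D3(BJ)/def2-SVP, the saddle point's and those of the minima on both sides, the barrier in electronic energy above the separated molecules in the gas phase comes to 13.7 kcal/mol at B3LYP-D3(BJ)/def2-SVP, 25.1 kcal/mol at M06-2X/def2-TZVP, 21.3 kcal/mol at PBE0-D3(BJ)/def2-TZVP, 19.9 kcal/mol at ωB97X-D/def2-SVP and 23.6 kcal/mol at ωB97M-V/def2-TZVP.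

The shift that each method brings is the next question. Taking the methods one at a time, from B3LYP-D3(BJ)/def2-SVP to M06-2X/def2-TZVP//B3LYP-D3(BJ)/def2-SVP the barrier, counted from the separated molecules, rises by 11.4 kcal/mol; both barriers are in electronic energy in the gas phase. Next, from B3LYP-D3(BJ)/def2-SVP to PBE0-D3(BJ)/def2-TZVP//B3LYP-D3(BJ)/def2-SVP the barrier, counted from the separated molecules, rises by 7.6 kcal/mol; both barriers are in electronic energy in the gas phase. Then, from B3LYP-D3(BJ)/def2-SVP to ωB97X-D/def2-SVP//B3LYP-D3(BJ)/def2-SVP the barrier, counted from the separated molecules, rises by 6.2 kcal/mol; both barriers are in electronic energy in the gas phase.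

How does the barrier respond to a surrounding medium? The barrier, counted from the separated molecules, rises by 2.6 kcal/mol on the way from the gas phase into a conductor-like polarizable continuum model of acetonitrile, at B3LYP-D3(BJ)/def2-SVP, in electronic energy, and the barrier, counted from the separated molecules, rises by 2.2 kcal/mol on the way from the gas phase into the SMD (solvation model based on density) continuum model of acetonitrile, at B3LYP-D3(BJ)/def2-SVP, in electronic energy. Turning to the second solvent, the barrier, counted from the separated molecules, rises by 1.4 kcal/mol on the way from the gas phase into a conductor-like polarizable continuum model of toluene, at B3LYP-D3(BJ)/def2-SVP, in electronic energy, and the barrier, counted from the separated molecules, rises by 1.6 kcal/mol on the way from the gas phase into the SMD (solvation model based on density) continuum model of toluene, at B3LYP-D3(BJ)/def2-SVP, in electronic energy.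

Where does the step lead? The path has a -48.9 kcal/mol reaction energy between the minima at the two ends of the path, in electronic energy at ωB97M-V/def2-TZVP//B3LYP-D3(BJ)/def2-SVP in the gas phase. It also shows a -54.5 kcal/mol reaction energy between the minima at the two ends of the path, in electronic energy at B3LYP-D3(BJ)/def2-SVP in the gas phase.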